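On the alkene in `[N-:3]=[N+:7]=[O:5].CC[CH:6]=[C:2](C)C>>CC[C@@H:6]1[N:3]=[N:7][O:5][C:2]1(C)C`, C2 carries two methyl groups and C6 carries an ethyl group and one hydrogen. The other partner is a chain of three atoms: N7 stands in the middle, with N3 at one end and O5 at the other.

Which bonds must change? Two bonds form, O5-C2 and N3-C6, and the product is a ring of five atoms. C2-C6 drops to a single bond, and O5-N7 drops to a single bond as well.

As drawn, from left to right, this step is a 1,3-dipolar cycloaddition of nitrous oxide to an alkene.

What might the barrier look like from these structures alone? The forecaster reasoned that nitrous oxide is a sluggish dipole. It thought that its pi system is strongly stabilised and resists bending. The forecaster judged that the two methyl groups on C2 should help an electron-poor dipole. It expected the same groups to take back part of that gain.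

And the energy of the whole step? The forecaster reasoned that trading two pi bonds for two new single bonds should release energy. It expected the weak nitrogen-oxygen single bond in the ring to give part of that back. It thought that bending the dipole into the ring would cost stabilisation as well.

How high is the saddle point, then? Here the level is ωB97M-V/def2-TZVP//B3LYP-D3(BJ)/def2-SVP in the gas phase, energies are told in electronic energy and a barrier is measured from the separated molecules, save where something else is named. The calculation arrives at a barrier that comes to 27.5 kcal/mol above the separated molecules, in electronic energy at ωB97M-V/def2-TZVP//B3LYP-D3(BJ)/def2-SVP in the gas phase. The blind forecast of 30.0 kcal/mol for the barrier in electronic energy above the separated molecules at ωB97M-V/def2-TZVP//B3LYP-D3(BJ)/def2-SVP in the gas phase came out 2.5 kcal/mol too high.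

Where does the count start? The separated molecules are one starting point, and the complex that the two partners form at the reactant end of the path is another. Seen from that minimum, the saddle point presents a barrier that comes to 31.0 kcal/mol above the complex of the two partners, in electronic energy at ωB97M-V/def2-TZVP//B3LYP-D3(BJ)/def2-SVP in the gas phase.

How far apart do the two zeros lie? Counted from the complex of the two partners the barrier in electronic energy at B3LYP-D3(BJ)/def2-SVP in the gas phase is 4.8 kcal/mol higher than counted from the separated molecules. Keep basis-set superposition in mind: with a double-zeta basis, partners that sit close use each other's basis functions, so the complex and the saddle point both come out a few kcal/mol too low relative to the separated molecules.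

Now the same saddle point goes through several methods. On the geometries optimised at B3LYP-D3(BJ)/def2-SVP, the saddle point's and those of the minima on both sides, the barrier in electronic energy above the separated molecules in the gas phase comes to 21.8 kcal/mol at B3LYP-D3(BJ)/def2-SVP, 25.0 kcal/mol at M06-2X/6-31G(d), 30.5 kcal/mol at ωB97X-D/def2-TZVP and 27.5 kcal/mol at ωB97M-V/def2-TZVP. For one of them, from B3LYP-D3(BJ)/def2-SVP to M06-2X/6-31G(d)//B3LYP-D3(BJ)/def2-SVP the barrier, counted from the separated molecules, rises by 3.2 kcal/mol; both barriers are in electronic energy in the gas phase. For another, from B3LYP-D3(BJ)/def2-SVP to ωB97X-D/def2-TZVP//B3LYP-D3(BJ)/def2-SVP the barrier, counted from the separated molecules, rises by 8.7 kcal/mol; both barriers are in electronic energy in the gas phase.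

Where does the step lead? The step ends with a reaction energy of -15.7 kcal/mol between the separate, relaxed molecules of the two sides, in electronic energy at ωB97M-V/def2-TZVP//B3LYP-D3(BJ)/def2-SVP in the gas phase. On the energy of the whole step, the blind forecast of -14.0 kcal/mol for the reaction energy in electronic energy between the separate, relaxed molecules of the two sides at ωB97M-V/def2-TZVP//B3LYP-D3(BJ)/def2-SVP in the gas phase came out 1.7 kcal/mol too high, which counts as a hit. The path has a reaction energy of -11.9 kcal/mol between the minima at the two ends of the path, in electronic energy at ωB97M-V/def2-TZVP//B3LYP-D3(BJ)/def2-SVP in the gas phase. The calculation also reports a reaction energy of -5.4 kcal/mol between the minima at the two ends of the path, in electronic energy at B3LYP-D3(BJ)/def2-SVP in the gas phase.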